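Which bonds have to be made and broken in `C[S@@:5](=[O:7])[CH2:2][CH2:3]C#N>>C[S:5][OH:7].N#C[CH:3]=[CH2:2]`, and what is each molecule on the two sides?

As drawn, from left to right, this step is a sulfoxide syn elimination.

Two bonds break and one forms. H3-C3 breaks, C2-S5 breaks, and the new bond is H3-O7. H3 is bonded to C3 on the left and to O7 on the right. C3-C2 rises to a double bond. The left side is one molecule, a sulfoxide with a two-carbon chain that runs from S5 to the cyano group. C2 is the methylene carbon bonded to S5, and C3 is the methylene carbon that bears the cyano group. S5 also carries a methyl group and O7, and it is a stereocentre as drawn. The right side has two molecules and no stereocentre. One is methanesulfenic acid, in which O7 stands between S5 and H3. The sulfur-oxygen bond is drawn double on the left and single on the right. The other is acrylonitrile, with C2 as its methylene end and the cyano group on C3.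

The two reaction energies told here are taken between the separate, relaxed molecules of the two sides, as the product side's energy less the reactant side's; the geometries, the harmonic frequencies and the energies all come from one level, B3LYP-D3(BJ)/def2-SVP in the gas phase; in this class one molecule becomes two. This step's reaction energy: 11.5 kcal/mol in electronic energy, 8.7 kcal/mol with zero-point energy; the correction is -2.8 kcal/mol. Zero-point energy is what vibrations hold even at absolute zero; where one molecule splits, some of its vibrations turn into translation and rotation of the two parts, which takes from the product side's zero-point energy. Over all 8,144 computed steps in which one molecule becomes two, whatever their class, none larger than 24 non-hydrogen atoms, the corrections have their median at -3.8 kcal/mol; -5.0 kcal/mol to -2.4 kcal/mol holds four in five; for a step whose class is not counted, that gives: electronic reaction energy less 3.8 kcal/mol, margin 1.4 kcal/mol. For the 93 steps counted in this class alone the correction has a median of -2.9 kcal/mol and spans -3.2 kcal/mol to -2.5 kcal/mol in four cases of five; this step's own correction lies inside that range. On a further step of the class the estimate of the reaction energy with zero-point energy is its electronic reaction energy less 2.9 kcal/mol, give or take 0.4 kcal/mol, that range's farthest reach from its median; what the margin covers is the correction's spread, not the error of a reaction energy. Worked on this step, the rule by the count of molecules gives 7.7 kcal/mol; computed: 8.7 kcal/mol; 1.0 kcal/mol apart, inside the count's margin of 1.4 kcal/mol. The class's rule on this step: 11.5 kcal/mol less 2.9 kcal/mol gives 8.6 kcal/mol, 0.1 kcal/mol from the computed 8.7 kcal/mol, inside the class's margin of 0.4 kcal/mol; on this step the class's rule is the closer of the two.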